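B: How high is the climb from the left side of this step to the right?

A: Start with the drawing: `C[Si](C)(C)O[C@@H:4]1[C:9](C)=[CH:3][O:7]1>>C[Si](C)(C)O/[CH:4]=[C:9](\C)[CH:3]=[O:7]`

B: What do you see on the left?

A: The left side holds a four-membered ring with one oxygen in it. Going round, the ring atoms are O7, C3, C9 and C4. C3 and C9 share the double bond, and C9 carries a methyl group. C4 carries a hydrogen and the trimethylsilyloxy group.

B: And on the right?

A: The ring is gone. O7-C4 breaks, O7-C3 rises to a double bond, C9-C4 rises to a double bond, and C3-C9 drops to a single bond. O7 ends up in an aldehyde group on C3, and C4 keeps its hydrogen and its trimethylsilyloxy group.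

A: As drawn, from left to right, this step is a four-electron ring opening of a 2H-oxete.

B: Does all of that happen on one path, or is there a stop along the way?

A: The path has a single stage.

B: How far has the ring bond stretched at the top of that path?

A: The optimised structures have O7-C4 at 1.49 Å at the reactant end of the path and O7-C4 at 2.00 Å at the transition state.

B: And the bonding? Do the other three bonds keep pace with the one that breaks?

A: The charges are IAO charges and the bond orders are of Wiberg's kind, in the IAO basis, at B3LYP-D3(BJ)/def2-SVP. The calculation has O7-C4 with a bond order of 0.43 at the transition state and O7-C3 with a bond order of 1.33. Beside them stand C9-C4 with a bond order of 1.12 and C3-C9 with a bond order of 1.54. O7-C4 has covered 54% of the way to its product bond order. This is a central transition state.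

B: What happens to the charge on the two atoms that part company?

A: For the oxygen, the calculation has -0.41 e on O7 at the reactant end of the path and -0.50 e on O7 at the transition state. For the carbon, it has 0.29 e on C4 at the reactant end of the path and 0.27 e on C4 at the transition state.

B: Now the energy. How high is the top?

A: Barriers are counted from the reactant at its lowest located minimum; unless something else is named they are given in electronic energy, in the gas phase, at ωB97M-V/def2-TZVP//B3LYP-D3(BJ)/def2-SVP. The step has a barrier in electronic energy above the reactant at its lowest located minimum at ωB97M-V/def2-TZVP//B3LYP-D3(BJ)/def2-SVP in the gas phase that comes to 17.4 kcal/mol.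

B: How much of that hangs on the choice of functional and basis set?

A: Keeping the structures of the saddle point and of the minima on both sides as B3LYP-D3(BJ)/def2-SVP gave them, the barrier in electronic energy above the reactant at its lowest located minimum in the gas phase is 14.7 kcal/mol at B3LYP-D3(BJ)/def2-SVP, 13.5 kcal/mol at B3LYP/6-31G(d), 21.4 kcal/mol at M06-2X/6-31G(d), 16.1 kcal/mol at PBE0-D3(BJ)/def2-TZVP and 17.4 kcal/mol at ωB97M-V/def2-TZVP.

B: And what does a continuum solvent do to the barrier?

A: Going from the gas phase to the SMD (solvation model based on density) continuum model of acetonitrile at B3LYP-D3(BJ)/def2-SVP, in electronic energy, lowers the barrier, counted from the reactant at its lowest located minimum, by 2.0 kcal/mol.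

B: Where does the step end?

A: It ends with a reaction energy in electronic energy between the separate, relaxed molecules of the two sides at ωB97M-V/def2-TZVP//B3LYP-D3(BJ)/def2-SVP in the gas phase that comes to -23.4 kcal/mol.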